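Take the step `[CH:8]#[N+:4][O-:3].FC(F)[C:9](C(F)(F)F)=[O:7]>>FC(F)[C@:9]1(C(F)(F)F)[O:3][N:4]=[CH:8][O:7]1`. C8-O7 and O3-C9 have to form, and the drawing shows no bond that breaks outright. O7-C9 drops to a single bond. C8-N4 stands as a triple bond on the left and as a double bond on the right. N4-O3 is drawn single on both sides, while the formal charges on N4 and O3 are gone in the product.

As drawn, from left to right, this step is a 1,3-dipolar cycloaddition of a nitrile oxide to a carbonyl group.

Partner A is `[CH:8]#[N+:4][O-:3]`, which bears O3, N4 and C8, and partner B is `[O:7]=[C:9](C(F)F)C(F)(F)F`, which bears O7 and C9. The two ends of the chain C8, N4, O3 each meet one atom of the carbonyl group, so a ring of five atoms closes: C9, O3, N4, C8 and O7. C9 bears a trifluoromethyl group and a difluoromethyl group, and C8 bears one hydrogen.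

Is there an intermediate on the way, with one new bond standing and the other still open, or does a single saddle point carry the whole change? In the calculation, along the path the bonds change in one stage, and the saddle point has a single imaginary frequency of 444i cm-1.

How long are the new bonds at that saddle point? The optimised structure has lengths of 1.98 Å for C8-O7 and 2.06 Å for O3-C9 at the transition state. The finished ring carries C8-O7 measuring 1.36 Å at the product end of the path and O3-C9 measuring 1.42 Å.

How far has each bond travelled, judged by bond order? The charges are IAO charges and the bond orders are of Wiberg's kind, in the IAO basis, at B3LYP-D3(BJ)/def2-SVP. The saddle point has C8-O7 with a bond order of 0.31 at the transition state and O3-C9 with a bond order of 0.32. The bonds already present in the partners stand at C8-N4 with a bond order of 2.23, O7-C9 with a bond order of 1.58 and N4-O3 with a bond order of 1.33. Where between reactant and product does this place the structure? On average the two forming bonds stand at 30% of their change in bond order, and this is an early transition state.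

Do electrons move between the partners on the way up to this point? In partner A the calculation has -0.14 e on C8 at the reactant end of the path and 0.04 e on C8 at the transition state. In partner B, the atom that meets C8 shows -0.33 e on O7 at the reactant end of the path and -0.38 e on O7 at the transition state.

What does it cost to bend each partner into the shape it has at the saddle point, and what do the bent partners gain from each other? Unless something else is named, an energy here is an electronic energy at ωB97M-V/def2-TZVP on geometries from B3LYP-D3(BJ)/def2-SVP in the gas phase, and a barrier is counted from the complex of the two partners. The electronic distortion energy of partner A at B3LYP-D3(BJ)/def2-SVP in the gas phase, 24.1 kcal/mol, is larger than that of partner B, 6.5 kcal/mol. Against this cost stands an electronic interaction energy of -25.1 kcal/mol between the two distorted partners at the transition state at B3LYP-D3(BJ)/def2-SVP in the gas phase.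

How high, then, is the barrier of this step? The computed answer is a barrier in electronic energy above the complex of the two partners at ωB97M-V/def2-TZVP//B3LYP-D3(BJ)/def2-SVP in the gas phase that comes to 15.1 kcal/mol.

Where does the step end, once the ring is closed? It ends with a reaction energy of -36.9 kcal/mol in electronic energy between the minima at the two ends of the path at ωB97M-V/def2-TZVP//B3LYP-D3(BJ)/def2-SVP in the gas phase.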